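Notes to self, groups read straight off the drawing: `C/[N:4]=[C:5](C)/[CH:2]=[C:8](/C)[O:6][C:7](=O)CC#N>>C[N:4](/[C:5](C)=[CH:2]\[C:8](C)=[O:6])[C:7](=O)CC#N`. The step drawn here, read from left to right, is a 1,5-shift of an acyl group from oxygen to nitrogen.

The reactant is an enol ester of cyanoacetic acid that also carries an imine. N4 bears a methyl group and a double bond to C5. C5 bears a methyl group too and a single bond to C2, the one carbon of the chain with a hydrogen on it. C2 is doubly bonded to C8, and C8 holds another methyl group and O6. O6 links to the acyl carbon C7, which has its own carbonyl oxygen and a methylene carrying the cyano group. The product is a ketone and an enamine in one molecule, with O6 as the ketone oxygen on C8 and N4 as an amide nitrogen with three carbon substituents: methyl, C5 and C7. N4-C7 forms and O6-C7 breaks. N4-C5 drops to a single bond, C5-C2 rises to a double bond, C2-C8 drops to a single bond, and C8-O6 rises to a double bond.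

The barriers told here are electronic energies, all at B3LYP-D3(BJ)/def2-SVP; each barrier stands above the reactant at its lowest located minimum; every structure stays as optimised in the gas phase; a solvent model changes the energy alone. For this step a barrier of 2.5 kcal/mol in the gas phase stands beside one of 0.9 kcal/mol in a conductor-like polarizable continuum model of acetonitrile, a shift of -1.6 kcal/mol with the change of medium. In the class as counted, 155 steps, the shifts centre on a median of -1.8 kcal/mol, with eight of ten inside -2.9 kcal/mol to -0.5 kcal/mol; this step is one of the counted; it lies within that span. For a further step that belongs to this class, the class's rule gives that step's barrier in the conductor-like model of acetonitrile as the one in the gas phase less 1.8 kcal/mol, plus or minus 1.3 kcal/mol, the farthest that the span runs from its median; the margin tells how well the one medium's barrier can stand in for the other's, nothing on the continuum model's accuracy; at 1.3 kcal/mol the margin is over half of the median's 1.8 kcal/mol: the rule says which way the barrier shifts rather than how far. Carried out on this step, the rule gives 2.5 kcal/mol less 1.8 kcal/mol, that is 0.7 kcal/mol, beside 0.9 kcal/mol computed in the conductor-like model of acetonitrile, and that leaves 0.2 kcal/mol, inside the margin; had nothing been taken off, 1.6 kcal/mol would lie between the two.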